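Start with the groups around the reacting atoms in `O=[C:6]1[CH2:9][C@@:5](c2cccnc2)(C(F)(F)F)[O:4]1>>O=[C:6]=[O:4].FC(F)(F)[C:5](c1cccnc1)=[CH2:9]`. The molecule on the left holds a four-membered ring. Its ring atoms are C5, O4, C6 and C9. You can see that C5 carries two substituents outside the ring, a trifluoromethyl group and a pyridine ring, and it bears no hydrogen. C6 is the carbonyl carbon, with its second oxygen outside the ring. C9 is a methylene group joining C5 to C6, and O4 joins the same two carbons on the other side.

What has to change? C9-C6 breaks, and C5-O4 breaks. C9-C5 rises to a double bond, and O4-C6 rises to a double bond. As drawn, from left to right, this step is a loss of carbon dioxide from a beta-lactone ([2+2] cycloreversion to an alkene).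

How high is the barrier of this step? From which starting point do you read that height? And what becomes of the number when you change the level? A barrier is a difference between two energies, that of the saddle point and that of a starting point, and this is what lets one saddle point carry several correct numbers.

Before we talk about heights, one convention: energies are given in electronic energy at ωB97M-V/def2-TZVP//B3LYP-D3(BJ)/def2-SVP in the gas phase, unless something else is named, and a barrier is counted from the reactant at its lowest located minimum. For this saddle point, the calculation finds a 45.0 kcal/mol barrier in electronic energy above the reactant at its lowest located minimum at ωB97M-V/def2-TZVP//B3LYP-D3(BJ)/def2-SVP in the gas phase.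

Now, what about the starting point? One molecule goes in here, and there is no pair of partners to bring together. The path does have a minimum at its reactant end, though, and you can treat that as a starting point of its own. What does the saddle point stand at from there? It carries a 45.0 kcal/mol barrier in electronic energy above the minimum at the reactant end of the path at ωB97M-V/def2-TZVP//B3LYP-D3(BJ)/def2-SVP in the gas phase.

Next, keep the geometries and change the level. On the geometries optimised at B3LYP-D3(BJ)/def2-SVP, the saddle point's and those of the minima on both sides, the barrier in electronic energy above the reactant at its lowest located minimum in the gas phase comes to 38.2 kcal/mol at B3LYP-D3(BJ)/def2-SVP, 37.8 kcal/mol at B3LYP/6-31G(d), 37.2 kcal/mol at B3LYP-D3(BJ)/6-31G(d), 43.5 kcal/mol at PBE0-D3(BJ)/def2-SVP and 45.0 kcal/mol at ωB97M-V/def2-TZVP. How far does a change away from the level of the geometries move the barrier? Take two of these levels in turn. In electronic energy in the gas phase, the change from B3LYP-D3(BJ)/def2-SVP to B3LYP/6-31G(d)//B3LYP-D3(BJ)/def2-SVP moves the barrier, counted from the reactant at its lowest located minimum, by 0.4 kcal/mol, which counts as about the same. In electronic energy in the gas phase, the change from B3LYP-D3(BJ)/def2-SVP to PBE0-D3(BJ)/def2-SVP//B3LYP-D3(BJ)/def2-SVP raises the barrier, counted from the reactant at its lowest located minimum, by 5.3 kcal/mol.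

Where does the step lead? The products are `O=C=O` and `C=C(c1cccnc1)C(F)(F)F`. For the level of the geometries, the step comes with a reaction energy of -15.4 kcal/mol in electronic energy between the minima at the two ends of the path at B3LYP-D3(BJ)/def2-SVP in the gas phase. Our reference figure for the step is a reaction energy of -12.8 kcal/mol in electronic energy between the minima at the two ends of the path at ωB97M-V/def2-TZVP//B3LYP-D3(BJ)/def2-SVP in the gas phase.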